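What could the forecaster see? Two drawn molecules, the list of bonds that change, and the method. What not? Any energy, any length, any bond order. I start from the same place.

Partner A is `[CH2:7]=[CH:8]/[CH:1]=[CH:6]/Br`, which bears C1, C6, C7 and C8, and partner B is `CO/[CH:3]=[CH:2]/C=O`, which bears C2 and C3. Partner A is a chain of four carbons with bromine on C6 and a free methylene end at C7. Partner B has a methoxy group on C3 and an aldehyde group on C2. Two bonds form: C7-C3 closes, and C6-C2 closes. The product is a ring of six carbons. C8-C1 rises to a double bond. C7-C8 drops to a single bond. C1-C6 drops to a single bond, and C3-C2 drops to a single bond. The sum of it reads `Br/[CH:6]=[CH:1]/[CH:8]=[CH2:7].CO/[CH:3]=[CH:2]/C=O>>CO[C@H:3]1[CH2:7][CH:8]=[CH:1][C@@H:6](Br)[C@@H:2]1C=O`.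

Now the forecaster's line of thought. The forecaster reasoned that bromine on C6 donates only weakly, so that C7 should be the more nucleophilic end of partner A. It reasoned that the methoxy and aldehyde groups polarise partner B, so that C3 should be the carbon that accepts electron density. The forecaster concluded that C7-C3 would be the more advanced and shorter contact, and that C6-C2 would be the longer one. On the barrier, the forecaster argued that the methoxy group would blunt what the aldehyde provides, and that bromine would help partner A only mildly. It expected a mid-range value once zero-point energy is included. On the position, the forecaster thought that the forming bonds would still be stretched while the ring would already be organised, so that the saddle point should sit centrally.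

I go through the calculation item by item. The reacting atoms make a ring of six at the saddle point, in the exo arrangement, with the aldehyde group s-cis to the C3-C2 double bond. I take the methylene end of partner A. The optimised structure has a C7-C3 distance of 1.95 Å at the transition state. The forecast of 2.18 Å for C7-C3 is 0.23 Å longer than the calculated value. Next the bromine end, where the saddle point shows a C6-C2 distance of 2.48 Å. For that contact, the forecast of 2.32 Å for C6-C2 is 0.16 Å shorter than the calculated value.

Lengths are one measure. I want the bonding itself. A convention is needed: by bond order is meant the Wiberg bond order in the IAO basis, by charge the IAO charge, at B3LYP-D3(BJ)/def2-SVP. On that scale C7-C3 stands at 52% of its change in bond order at the transition state, and C6-C2 stands at 27% of its change in bond order. As for the pair, the two forming bonds have made 39% of their change in bond order on average. Where does that put the saddle point on the way from reactants to product? The blind forecast that the transition state would be central does not hold: the saddle point is early.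

I also check the flow of charge between the two molecules. In the computed structure partner A has given up 0.08 e of charge at the transition state. The frontier orbitals are the next thing to look at: the gap from the HOMO of partner A to the LUMO of partner B at B3LYP-D3(BJ)/def2-SVP, 5.1 eV, is smaller than the gap from the HOMO of partner B to the LUMO of partner A at B3LYP-D3(BJ)/def2-SVP, 5.4 eV.

Energy comes last. The convention: energies are given in electronic energy with zero-point energy at PBE0-D3(BJ)/def2-SVP//B3LYP-D3(BJ)/def2-SVP in the gas phase, unless something else is named, and a barrier is counted from the separated molecules. I split the climb into its parts before I take the whole. In the computed split, the 22.0 kcal/mol of electronic energy to distort partner A, the 16.4 kcal/mol of electronic energy to distort partner B and the electronic interaction energy of -21.2 kcal/mol between them add up to the barrier of 17.2 kcal/mol in electronic energy above the separated molecules at B3LYP-D3(BJ)/def2-SVP in the gas phase. Then the exit side, where ring closure comes with a -40.8 kcal/mol reaction energy in electronic energy with zero-point energy between the separate, relaxed molecules of the two sides at PBE0-D3(BJ)/def2-SVP//B3LYP-D3(BJ)/def2-SVP in the gas phase. What remains is the height of the saddle point with zero-point energy included. The calculation finds a barrier of 16.4 kcal/mol in electronic energy with zero-point energy above the separated molecules at PBE0-D3(BJ)/def2-SVP//B3LYP-D3(BJ)/def2-SVP in the gas phase. The blind forecast of 20.5 kcal/mol for the barrier in electronic energy with zero-point energy above the separated molecules at PBE0-D3(BJ)/def2-SVP//B3LYP-D3(BJ)/def2-SVP in the gas phase lies 4.1 kcal/mol over the calculated value. On the same geometries the more reliable ωB97M-V/def2-TZVP gives this step an electronic barrier of 24.2 kcal/mol. For steps of this kind ωB97M-V/def2-TZVP puts the reaction energy about 8 kcal/mol higher than PBE0-D3(BJ)/def2-SVP does, which would make it about -33 kcal/mol with zero-point energy for this step.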